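`C[C:2]#[N+:5][CH2-:7].C[N:4]=[CH2:9]`

C2-C9 and C7-N4 are the bonds to be made in `C[C:2]#[N+:5][CH2-:7].C[N:4]=[CH2:9]>>C[C:2]1=[N:5][CH2:7][N:4](C)[CH2:9]1`. The step drawn here, read from left to right, is a 1,3-dipolar cycloaddition of a nitrile ylide to an imine.

What does each molecule bring? The nitrile ylide is a chain of three heavy atoms, C2, N5 and C7. C2 carries a methyl group and is triple-bonded to N5, which bears the formal positive charge. C7 is a methylene end, singly bonded to N5, and bears the formal negative charge. In the imine, N4 carries a methyl group and is double-bonded to C9, a methylene end.

Which atoms meet? C2 of the ylide meets C9 of the imine, and C2-C9 forms. C7 meets N4, and C7-N4 forms. C9-N4 drops to a single bond.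

What is new in the product? The two new bonds close a five-membered ring. C2 now bears a double bond to N5, N4 bears three single bonds, and the formal charges are gone.

The two barriers are taken from the separated molecules; one level serves throughout, B3LYP-D3(BJ)/def2-SVP, for geometries and harmonic frequencies too; free energies are for ideal gases at 1 atm each, 298.15 K; in this class two molecules meet at the saddle point. Zero-point energy, thermal enthalpy and entropy all change on the way up; the first two changes, and minus the temperature times the third, make the electronic barrier a free energy of activation. This step's barrier goes from 2.8 kcal/mol in electronic energy to 15.7 kcal/mol in free energy: by +12.9 kcal/mol. Two molecules become one unit at the saddle point, so free motion turns into vibration: the entropy term alone comes to +12.1 kcal/mol. +13.4 kcal/mol is the median correction over 30 of the class's steps, and +12.9 kcal/mol to +14.8 kcal/mol holds four in five of them; the step told here lies at the lower end of that range. For a further step of the class: its electronic barrier plus 13.4 kcal/mol, margin 1.4 kcal/mol: enough in at least four of five counted steps. Here: 2.8 kcal/mol plus 13.4 kcal/mol makes 16.2 kcal/mol, against 15.7 kcal/mol computed: 0.5 kcal/mol apart, inside the margin.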